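The drawing `COC(=O)[C@:1]12[C@@H](C)[C@H](C=O)[C@H:6]([CH:3]=[CH:2]1)[O:7][C:9]2=O>>COC(=O)[C:1]1=[CH:2][CH:3]=[CH:6][C@@H](C=O)[C@@H]1C.O=[C:9]=[O:7]` puts a methyl ester group on C1 and a lactone oxygen, O7, on C6. The step drawn here, read from left to right, is a retro-Diels-Alder loss of carbon dioxide from the bicyclic adduct of a 2-pyrone and an alkene. C1 is bonded to four carbons: the ester carbonyl carbon, the alkene carbon C2, the lactone carbonyl carbon C9, and a ring carbon that bears a methyl group and one hydrogen. C6 bears one hydrogen and is bonded to O7, to the alkene carbon C3, and to a ring carbon that bears a formyl group and one hydrogen. Those two ring carbons are bonded to each other and make up a two-carbon bridge between C1 and C6. A further bridge consists of C2 and C3, each with one hydrogen and joined by the double bond. The remaining bridge runs through C9 and O7, and C9 also carries a carbonyl oxygen. Two bonds break, C1-C9 and C6-O7. C9 leaves with both of its oxygens as `O=[C:9]=[O:7]`, and O7-C9 rises to a double bond. In the ring of the other product, `COC(=O)[C:1]1=[CH:2][CH:3]=[CH:6][C@@H](C=O)[C@@H]1C`, C1-C2 and C3-C6 each rise to a double bond and C2-C3 drops to a single bond. The ester carbonyl carbon in that diene is bonded directly to C1. One level serves throughout, B3LYP-D3(BJ)/def2-SVP, and the energies are electronic; the geometries are those optimised in the gas phase, and a solvent model enters by single-point energies on them; every barrier is taken from the reactant at its lowest located minimum. In the gas phase this step's barrier is 29.9 kcal/mol; in a conductor-like polarizable continuum model of toluene it is 28.9 kcal/mol, a shift of -1.0 kcal/mol with the change of medium. Across the 400 steps counted in this class, the same change of medium shifts the barrier by -0.9 kcal/mol in the median, and by -1.2 kcal/mol to -0.3 kcal/mol in eight of ten; this step is one of the counted; it lies within that span. Turning to a further step of this class, the estimate of the barrier in the conductor-like model of toluene is the value in the gas phase less 0.9 kcal/mol; the margin on that is 0.6 kcal/mol, the farthest that the span runs from its median; no error of a continuum model is in that margin, only the spread of the shift; more than half of the median shift is margin here (0.6 kcal/mol of 0.9 kcal/mol): the direction carries to a further step, the size much less so. Carried out on this step, the rule gives 29.9 kcal/mol less 0.9 kcal/mol, that is 29.0 kcal/mol; in the conductor-like model of toluene the calculation finds 28.9 kcal/mol, a distance of 0.1 kcal/mol, inside the margin; with nothing taken off the gap would be 1.0 kcal/mol. This step's gas-phase barrier is better taken from ωB97M-V/def2-TZVP, which on the same geometries gives 37.4 kcal/mol.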